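What sits at the reacting atoms, straight from the drawing: `COC(=O)O[C:2]([CH2:4][CH2:5][CH:3]=[CH2:1])=[CH2:7]>>COC(=O)O[C:2](=[CH2:4])[CH2:7][CH2:1][CH:3]=[CH2:5]`. C2 carries the oxygen of the methyl carbonate group, a carbonyl carbon flanked by two oxygens, one joined to C2 and the other to a methyl group. That oxygen is the one substituent on the six reacting atoms; C1, C3, C4, C5 and C7 bear only hydrogens besides their chain neighbours. The step drawn here, read from left to right, is a Cope rearrangement.

The reactant is an enol carbonate built on a six-carbon chain, running C7, C2, C4, C5, C3, C1, with a double bond at each end: C2-C7 at one end, C1-C3 at the other. C7 and C1 are the two methylene ends. C3 bears one hydrogen. C4 and C5 are the two methylene groups in the middle of the chain, joined by a single bond.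

One bond forms: C1-C7, joining the two methylene ends. One bond breaks: C5-C4, the middle single bond of the chain. C4-C2 rises to a double bond and C3-C5 rises to a double bond, while C1-C3 drops to a single bond and C2-C7 drops to a single bond. The carbonate group takes no part in these changes. At the saddle point the six reacting atoms form a ring, in a boat shape.

New in the product is the C1-C7 link, with C4 and C5 as the methylene ends of the chain; C2 still carries the carbonate oxygen, and the plain structure is the reactant's own.

Both barriers are electronic energies in the gas phase, counted from the reactant at its lowest located minimum, on geometries from B3LYP-D3(BJ)/def2-SVP. 39.5 kcal/mol at B3LYP-D3(BJ)/def2-SVP, 45.1 kcal/mol at ωB97M-V/def2-TZVP: this step's barrier moves by +5.6 kcal/mol between the two. The class's own record, 506 steps computed alike: a median move of +7.2 kcal/mol, eight of ten from +5.5 kcal/mol to +9.3 kcal/mol: this step lies inside that span. A next step of this class computed alike: its barrier at B3LYP-D3(BJ)/def2-SVP plus the class's median, give or take 2.1 kcal/mol, is what to expect at ωB97M-V/def2-TZVP: it held in eight of ten or more of these steps. Held against this step: the sum, 46.7 kcal/mol, lies 1.6 kcal/mol from the barrier at ωB97M-V/def2-TZVP, 45.1 kcal/mol: inside the allowance.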